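Two paths leave the same starting structure, `O=[N+]([O-])c1cccc([CH2:7][C:9][Cl:3])c1`, and they part only in the alkene that each delivers. The molecule carries a nitro group on a benzene ring, and meta to that group stands a two-carbon side chain. The inner carbon of the chain, C7, is a methylene carbon attached to the ring. The outer carbon, C9, is bonded to C7 and to a chlorine, and it bears no hydrogen. The Z-alkene path is drawn as `O=[N+]([O-])c1cccc([CH2:7][C:9][Cl:3])c1>>O=[N+]([O-])c1cccc(/[CH:7]=[CH:9]\[Cl:3])c1`, and the E-alkene path as `O=[N+]([O-])c1cccc([CH2:7][C:9]Cl)c1>>O=[N+]([O-])c1cccc(/[CH:7]=[CH:9]/Cl)c1`. Read side by side, the two drawings show the same changes of connectivity. H7 moves from C7 to C9: H7-C7 breaks, H7-C9 forms, and C7-C9 rises to a double bond. The ring and the nitro group stay as they are, and the second hydrogen stays on C7.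

The list of bonds gives no way to tell the paths apart, and the names of the products do. In the Z-alkene, the ring on C7 and the chlorine on C9 stand on the same side of the new double bond. In the E-alkene they stand on opposite sides. Several questions are open. How long are H7-C7 and H7-C9 at each transition state? How high is each barrier, and what is the gap between the two? What in the computed structures stands beside that gap, and how do the two alkenes compare?

For what is said below on bond change, bond orders are Wiberg bond orders in the IAO basis, at B3LYP-D3(BJ)/def2-SVP. Two numbers describe the transfer at each saddle point: the distance from H7 to the carbon it is leaving and the distance to the carbon it is reaching. H7-C9 is the bond under construction, and H7-C7 is the bond being given up. Take the Z-alkene path. In the optimised saddle point, H7-C9 at the Z-alkene transition state, 1.36 Å, is longer than H7-C7, 1.28 Å. The E-alkene path offers the same pair of distances for inspection. There, H7-C9 at the E-alkene transition state, 1.34 Å, is longer than H7-C7, 1.29 Å.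

Next come the barriers, measured for the one reactant that both paths share. The level is ωB97M-V/def2-TZVP//B3LYP-D3(BJ)/def2-SVP in the gas phase and the energies are given in electronic energy, unless something else is named; a barrier is counted from the reactant at its lowest located minimum. Setting the two paths side by side, from the Z-alkene path to the E-alkene path the barrier in electronic energy above the reactant at its lowest located minimum at ωB97M-V/def2-TZVP//B3LYP-D3(BJ)/def2-SVP in the gas phase goes down by 2.6 kcal/mol, from 11.4 kcal/mol to 8.8 kcal/mol. With both barriers in the discussion, the E-alkene path is favoured over the Z-alkene path, of the paths computed.

The discussion so far gives the size of the gap, and the remaining comparisons ask what in the computed structures stands beside it. What do the two transition states look like when the bond distances and the progress of the two hydrogen transfers are compared directly? In the calculation, the two paths are about the same in the H7-C9 distance, the H7-C7 distance, the share of its change in bond order that H7-C9 has made and the share of its change in bond order that H7-C7 has made, all at the transition state. Where on the path does each saddle point stand? Here, the transition state is central in both paths. The two alkenes on the product side are the next thing to compare. For these products, the reaction energy in electronic energy between the separate, relaxed molecules of the two sides at ωB97M-V/def2-TZVP//B3LYP-D3(BJ)/def2-SVP in the gas phase on the Z-alkene path, -59.2 kcal/mol, and that on the E-alkene path, -60.0 kcal/mol, are about the same. The barrier question can also be put to the method that supplied the geometries, and there the barrier in electronic energy above the reactant at its lowest located minimum at B3LYP-D3(BJ)/def2-SVP in the gas phase on the Z-alkene path, 10.7 kcal/mol, is higher than that on the E-alkene path, 9.2 kcal/mol.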